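In `C[Si](C)(C)[CH2:6][C:7](=O)[N:8]=[N+:2]=[N-:3]>>C[Si](C)(C)[CH2:6][N:8]=[C:7]=O.[N:2]#[N:3]`, three bonds have to be made or broken: C6-N8 has to form, while C6-C7 and N8-N2 have to break. As drawn, from left to right, this step is a Curtius rearrangement.

What are you looking at on the left? It is a single molecule, an acyl azide. Its carbonyl carbon, C7, carries a doubly bonded oxygen and has two single bonds, one to the methylene carbon C6 and one to N8. And what sits on C6? You find two hydrogens and a trimethylsilyl group, bonded through silicon. That makes C6 the one reacting atom with a silicon neighbour. Now follow the azide chain. It runs from N8 through N2 to N3, drawn with two double bonds, a formal plus charge on N2 and a formal minus charge on N3. N8 has just two neighbours, C7 and N2.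

What changes as you go across the arrow? C6-C7 breaks and C6-N8 forms, so the methylene carbon now sits on nitrogen, and it keeps its two hydrogens and its trimethylsilyl group. N8-N2 breaks as well. C7-N8 rises to a double bond, while C7 keeps its oxygen, so C7 now bears two double bonds. That gives you an isocyanate. And the other two nitrogens? N2-N3 rises to a triple bond, and N2 and N3 leave as a separate molecule of dinitrogen, with no formal charge on either atom.

Both barriers are electronic energies in the gas phase, counted from the reactant at its lowest located minimum, on geometries from B3LYP-D3(BJ)/def2-SVP. This step's barrier reads 35.9 kcal/mol at B3LYP/def2-SVP and 36.3 kcal/mol at B3LYP-D3(BJ)/def2-SVP, a move by +0.4 kcal/mol. Its class, 203 steps computed alike, has a median of +0.3 kcal/mol for that change, with eight of ten from -0.2 kcal/mol to +0.6 kcal/mol: this step lies inside that span. The class's median move, +0.3 kcal/mol, is small: what counts on a next step of this class computed alike is the allowance: the barrier at B3LYP/def2-SVP with the median added came within 0.5 kcal/mol of the barrier at B3LYP-D3(BJ)/def2-SVP in eight of ten or more of these steps. Held against this step: the sum, 36.2 kcal/mol, lies 0.1 kcal/mol from the barrier at B3LYP-D3(BJ)/def2-SVP, 36.3 kcal/mol: inside the allowance. On the same geometries the more reliable ωB97M-V/def2-TZVP gives this step a barrier of 27.9 kcal/mol.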